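`C[S:7]C(F)(F)F.C[C:2](=[O:8])[O:5][OH:9]`

Student: How high is the barrier for this oxygen transfer, and how much does the number depend on the level of theory?

Tutor: S7-O9 and H9-O8 are the two bonds that form, and O9-H9 and O9-O5 are the two that break. O5-C2 rises to a double bond, and C2-O8 drops to a single bond. Now read the structures. The sulfur S7 of `C[S:7]C(F)(F)F` bears a methyl group and a trifluoromethyl group. In `C[C:2](=[O:8])[O:5][OH:9]` the atoms C2, O5, O9 and H9 form a chain, with O8 doubly bonded to C2. O9 ends up on S7 in `C[S@:7](=[O:9])C(F)(F)F`, and H9 ends up on O8 in `C[C:2](=[O:5])[OH:8]`, where O5 is the doubly bonded oxygen.

The saddle point and the minima on both sides were optimised at B3LYP-D3(BJ)/def2-SVP, in the gas phase. Every other level here is a single point on those geometries. That leaves three open questions. How high is the saddle point? What does each of the other levels give for it? And how far apart in energy do the two sides of the step lie?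

For all that comes next, the level is B3LYP-D3(BJ)/def2-SVP in the gas phase and the energies are given in electronic energy, unless something else is named; a barrier is counted from the separated molecules. At the level of the geometries, the calculation arrives at a 13.3 kcal/mol barrier in electronic energy above the separated molecules at B3LYP-D3(BJ)/def2-SVP in the gas phase. A single point with the dispersion term left off yields a 16.7 kcal/mol barrier in electronic energy above the separated molecules at B3LYP/def2-SVP//B3LYP-D3(BJ)/def2-SVP in the gas phase. With the basis set changed as well, the next single point yields a 16.2 kcal/mol barrier in electronic energy above the separated molecules at B3LYP/6-31G(d)//B3LYP-D3(BJ)/def2-SVP in the gas phase.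

Now compare the two sides of the step. For the optimised minima, the computed result is a reaction energy in electronic energy between the separate, relaxed molecules of the two sides at B3LYP-D3(BJ)/def2-SVP in the gas phase that comes to -23.4 kcal/mol. The single point with the dispersion term left off provides a reaction energy in electronic energy between the separate, relaxed molecules of the two sides at B3LYP/def2-SVP//B3LYP-D3(BJ)/def2-SVP in the gas phase that comes to -22.6 kcal/mol. The remaining single point provides a reaction energy in electronic energy between the separate, relaxed molecules of the two sides at B3LYP/6-31G(d)//B3LYP-D3(BJ)/def2-SVP in the gas phase that comes to -24.4 kcal/mol.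

Finally, take the barrier shifts in the same order of levels. At B3LYP-D3(BJ)/def2-SVP, in electronic energy, the D3(BJ) dispersion term lowers the barrier, counted from the separated molecules, by 3.4 kcal/mol. For the other basis set, set against B3LYP-D3(BJ)/def2-SVP, B3LYP/6-31G(d)//B3LYP-D3(BJ)/def2-SVP raises the barrier, counted from the separated molecules, by 3.0 kcal/mol, both in electronic energy in the gas phase (this shift includes the effect of dropping the dispersion correction). Outside that comparison, for steps of this kind the more reliable ωB97M-V/def2-TZVP puts the reaction energy about 13 kcal/mol lower than B3LYP-D3(BJ)/def2-SVP does, which would make it about -36 kcal/mol for this step.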